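Here is the step on the board: `Fc1ccc([N:8]=[N+:9]=[N-:6])cc1.COC(=O)OC[C:4]#[CH:3]>>COC(=O)OC[c:4]1[n:6][n:9][n:8](-c2ccc(F)cc2)[cH:3]1`. We read the substituents off the drawing. N8 carries the para-fluorophenyl ring, N9 is the middle nitrogen of the azide, and N6 is its free end. On the other partner, C3 carries a hydrogen, and C4 carries the methylene that leads on to the methyl carbonate group. Two bonds form, N8-C3 and N6-C4, and the product is a five-membered ring with three nitrogens in a row.

The step drawn here, read from left to right, is a 1,3-dipolar cycloaddition of an azide to an alkyne.

The forecaster reasoned that the frontier orbitals of azide and alkyne would be poorly matched in energy. It thought the linear azide and the linear alkyne would both have to bend on the way up. The forecaster concluded that these two costs would set the barrier. For the reaction energy it expected a strongly negative value. The forecaster reasoned that two strong sigma bonds and an aromatic ring would be gained, and that a triple bond and a cumulated azide would be lost.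

Now we fix our terms: unless something else is named, an energy here is an electronic energy at ωB97M-V/def2-TZVP on geometries from B3LYP-D3(BJ)/def2-SVP in the gas phase and a barrier is counted from the separated molecules. How high is the climb? The calculation finds an 18.0 kcal/mol barrier above the separated molecules, in electronic energy at ωB97M-V/def2-TZVP//B3LYP-D3(BJ)/def2-SVP in the gas phase. On that height, the blind forecast of 24.0 kcal/mol for the barrier in electronic energy above the separated molecules at ωB97M-V/def2-TZVP//B3LYP-D3(BJ)/def2-SVP in the gas phase lies 6.0 kcal/mol over the calculated value.

We now go through the kinds of energy, one at a time. Adding the vibrational ground state, we write an 18.5 kcal/mol barrier above the separated molecules, in electronic energy with zero-point energy at ωB97M-V/def2-TZVP//B3LYP-D3(BJ)/def2-SVP in the gas phase. The enthalpy of activation is the heat content of the saddle point minus that of the separated molecules, with zero-point, thermal and pressure-volume terms included. On the board this becomes an 18.3 kcal/mol barrier above the separated molecules, in enthalpy at ωB97M-V/def2-TZVP//B3LYP-D3(BJ)/def2-SVP in the gas phase. Next we put up a 30.4 kcal/mol barrier above the separated molecules, in free energy (harmonic, 1 atm) at ωB97M-V/def2-TZVP//B3LYP-D3(BJ)/def2-SVP in the gas phase. Treating the low modes after Grimme, we have a 32.1 kcal/mol barrier above the separated molecules, in free energy (low modes after Grimme, 1 atm) at ωB97M-V/def2-TZVP//B3LYP-D3(BJ)/def2-SVP in the gas phase. Changing the standard state, we note a 28.5 kcal/mol barrier above the separated molecules, in free energy (harmonic, 1 M) at ωB97M-V/def2-TZVP//B3LYP-D3(BJ)/def2-SVP in the gas phase. The Grimme treatment at that same standard state gives us a 30.2 kcal/mol barrier above the separated molecules, in free energy (low modes after Grimme, 1 M) at ωB97M-V/def2-TZVP//B3LYP-D3(BJ)/def2-SVP in the gas phase.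

Now we keep the geometries and change the functional. The barrier in electronic energy above the separated molecules in the gas phase, always with the saddle point and the minima on both sides as optimised at B3LYP-D3(BJ)/def2-SVP, comes to 12.5 kcal/mol at B3LYP-D3(BJ)/def2-SVP, 18.1 kcal/mol at M06-2X/6-311+G(d,p), 15.0 kcal/mol at PBE0-D3(BJ)/def2-TZVP, 17.9 kcal/mol at ωB97X-D/6-311+G(d,p) and 18.0 kcal/mol at ωB97M-V/def2-TZVP. We can set each of these against the functional that made the geometries. Going from B3LYP-D3(BJ)/def2-SVP to M06-2X/6-311+G(d,p)//B3LYP-D3(BJ)/def2-SVP, in electronic energy in the gas phase, raises the barrier, counted from the separated molecules, by 5.6 kcal/mol. Likewise, going from B3LYP-D3(BJ)/def2-SVP to PBE0-D3(BJ)/def2-TZVP//B3LYP-D3(BJ)/def2-SVP, in electronic energy in the gas phase, raises the barrier, counted from the separated molecules, by 2.5 kcal/mol. And on the same board, going from B3LYP-D3(BJ)/def2-SVP to ωB97X-D/6-311+G(d,p)//B3LYP-D3(BJ)/def2-SVP, in electronic energy in the gas phase, raises the barrier, counted from the separated molecules, by 5.4 kcal/mol.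

Where does the step lead? The path delivers a reaction energy of -67.4 kcal/mol between the minima at the two ends of the path, in electronic energy at ωB97M-V/def2-TZVP//B3LYP-D3(BJ)/def2-SVP in the gas phase. We also note a reaction energy of -64.1 kcal/mol between the minima at the two ends of the path, in electronic energy at B3LYP-D3(BJ)/def2-SVP in the gas phase. We then write a reaction energy of -76.1 kcal/mol between the separate, relaxed molecules of the two sides, in electronic energy at ωB97M-V/def2-TZVP//B3LYP-D3(BJ)/def2-SVP in the gas phase. The blind forecast of -62.0 kcal/mol for the reaction energy in electronic energy between the separate, relaxed molecules of the two sides at ωB97M-V/def2-TZVP//B3LYP-D3(BJ)/def2-SVP in the gas phase lies 14.1 kcal/mol over the calculated value.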